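How much does the barrier for carbon dioxide leaving `O=C1CC(c2ccc(F)cc2)=CCO1` depend on the level of theory?

Let us begin with the bonds, using the labels in `O=[C:9]1[CH2:6][C:5](c2ccc(F)cc2)=[CH:3][CH2:4][O:8]1>>O=[C:9]=[O:8].Fc1ccc([C:5](=[CH2:6])[CH:3]=[CH2:4])cc1`. On the breaking side, C6-C9 breaks and C4-O8 breaks. On the making side, the drawing joins two atoms that were apart nowhere; what is made is bond order between atoms already joined. C6-C5 rises to a double bond, C3-C4 rises to a double bond, and O8-C9 rises to a double bond, while C5-C3 drops to a single bond. The ring as drawn has six atoms: C9, C6, C5, C3, C4 and O8. The fluorophenyl group stands on C5 and stays there. C9 and O8, with the carbonyl oxygen on C9, leave as carbon dioxide, and the four ring carbons remain as the diene `C=CC(=C)c1ccc(F)cc1`. The step drawn here, read from left to right, is a retro-hetero-Diels-Alder loss of carbon dioxide from a 3,6-dihydro-2-pyranone to a diene.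

The saddle point and the minima on both sides were optimised at B3LYP-D3(BJ)/def2-SVP in the gas phase, and every other level in this answer is a single point on those same geometries. How high is the saddle point at each level, and how far apart do the levels stand? Where do the products lie? To talk about heights we need a convention: the level is B3LYP-D3(BJ)/def2-SVP in the gas phase and the energies are given in electronic energy, unless something else is named; a barrier is counted from the reactant at its lowest located minimum.

Let us take the shifts first. What does the dispersion term do here? Looking at that term alone, at B3LYP-D3(BJ)/def2-SVP, in electronic energy, the D3(BJ) dispersion term moves the barrier, counted from the reactant at its lowest located minimum, by 0.9 kcal/mol, which counts as about the same. The next question concerns the basis set. Going from B3LYP-D3(BJ)/def2-SVP to B3LYP-D3(BJ)/def2-TZVP//B3LYP-D3(BJ)/def2-SVP, in electronic energy in the gas phase, lowers the barrier, counted from the reactant at its lowest located minimum, by 3.5 kcal/mol. Now a second functional enters, on that same basis set. Going from B3LYP-D3(BJ)/def2-SVP to PBE0-D3(BJ)/def2-TZVP//B3LYP-D3(BJ)/def2-SVP, in electronic energy in the gas phase, raises the barrier, counted from the reactant at its lowest located minimum, by 2.6 kcal/mol. One further functional remains, back on the basis set of the geometry's own level. Going from B3LYP-D3(BJ)/def2-SVP to ωB97X-D/def2-SVP//B3LYP-D3(BJ)/def2-SVP, in electronic energy in the gas phase, raises the barrier, counted from the reactant at its lowest located minimum, by 8.1 kcal/mol.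

How high, then, is the saddle point itself? The barrier in electronic energy above the reactant at its lowest located minimum in the gas phase, always with the saddle point and the minima on both sides as optimised at B3LYP-D3(BJ)/def2-SVP, comes to 38.4 kcal/mol at B3LYP-D3(BJ)/def2-SVP, 39.3 kcal/mol at B3LYP/def2-SVP, 34.9 kcal/mol at B3LYP-D3(BJ)/def2-TZVP, 40.9 kcal/mol at PBE0-D3(BJ)/def2-TZVP and 46.5 kcal/mol at ωB97X-D/def2-SVP.

Now the other end of the step, with carbon dioxide and the diene apart from each other. Where does that pair lie against the reactant? We start at the geometry's own level, where the calculation arrives at a reaction energy in electronic energy between the separate, relaxed molecules of the two sides at B3LYP-D3(BJ)/def2-SVP in the gas phase that comes to 4.0 kcal/mol. Next in line stands a reaction energy in electronic energy between the separate, relaxed molecules of the two sides at B3LYP/def2-SVP//B3LYP-D3(BJ)/def2-SVP in the gas phase that comes to 0.4 kcal/mol. Then comes a reaction energy in electronic energy between the separate, relaxed molecules of the two sides at B3LYP-D3(BJ)/def2-TZVP//B3LYP-D3(BJ)/def2-SVP in the gas phase that comes to -2.5 kcal/mol. The fourth level brings a reaction energy in electronic energy between the separate, relaxed molecules of the two sides at PBE0-D3(BJ)/def2-TZVP//B3LYP-D3(BJ)/def2-SVP in the gas phase that comes to 6.2 kcal/mol. The list closes with a reaction energy in electronic energy between the separate, relaxed molecules of the two sides at ωB97X-D/def2-SVP//B3LYP-D3(BJ)/def2-SVP in the gas phase that comes to 7.4 kcal/mol. Outside that comparison, ωB97M-V/def2-TZVP gives this step a reaction energy of +2.6 kcal/mol on the same geometries. Whether the step is uphill or downhill therefore depends on the level. ωB97M-V/def2-TZVP also gives this step a barrier of 43.9 kcal/mol.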